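`[CH:5]#[N+:7][CH2-:4].CCS[CH:3]=[CH2:6]>>CCS[C@@H:3]1[CH2:4][N:7]=[CH:5][CH2:6]1`

`C[C:5]#[N+:7][CH2-:4].CCS[CH:3]=[CH2:6]>>CCS[C@@H:3]1[CH2:4][N:7]=[C:5](C)[CH2:6]1`

Taken from left to right as drawn, the one reaction is a 1,3-dipolar cycloaddition of a nitrile ylide to an alkene and so is the other.

Both reactions share the alkene on the left-hand side, whose C6-C3 double bond carries an ethylthio group on C3. The partner beside it is in each case a nitrile ylide, with C5 joined by a triple bond to the positively charged N7, and N7 joined to the negatively charged methylene carbon C4. On the right-hand side of each reaction stands one molecule with a five-membered ring. The ring runs through C3, C4, N7, C5 and C6. Two bonds are new, C5-C6 and C4-C3. The C6-C3 double bond drops to a single bond, the triple bond of the ylide is a double bond in the ring, and the formal charges are gone. The one group that is changed sits on C5: the hydrogen member has a hydrogen atom there, the methyl member a methyl group. On both sides of each reaction this group stands directly on C5, an atom of the new bond C5-C6.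

Either member's reaction energy is a difference between the separate, relaxed molecules of the two sides: right-hand side less left-hand side; which member has the lower, that is the more negative, reaction energy is said only for differences above 1.0 kcal/mol; neither the level nor the medium changes: each number is a reaction energy at B3LYP-D3(BJ)/def2-SVP in the gas phase; reactants and products keep the structures optimised at B3LYP-D3(BJ)/def2-SVP, where their harmonic frequencies are computed as well; in the free energies the temperature is 298.15 K and each molecule is an ideal gas at 1 atm; two molecules end as one in both reactions: translation and rotation are given up for vibration, a loss of entropy that the free energy counts and the electronic energy does not.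

The hydrogen member's reaction energy in electronic energy amounts to -69.7 kcal/mol, the methyl member's to -71.5 kcal/mol; the two differ by 1.8 kcal/mol, with the methyl member the lower.

Taken in free energy, the reaction energy is -50.0 kcal/mol in the hydrogen member's case and -51.4 kcal/mol in the methyl member's; the methyl member's reaction energy is the lower of the two, by 1.4 kcal/mol.

The difference, the methyl member's reaction energy less the hydrogen member's, is itself a reaction energy: that of a formal exchange, the methyl member's reaction run forwards and the hydrogen member's run backwards.

On going from electronic energy to free energy the reaction energy of the hydrogen member shifts by +19.7 kcal/mol, the one of the methyl member by +20.1 kcal/mol; the difference was -1.8 kcal/mol and becomes -1.4 kcal/mol: a change of 0.4 kcal/mol.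

For 149 pairs from 176 reactions of the class, signs aside, the median is 19.3 kcal/mol for a reaction energy's shift and 0.6 kcal/mol for a difference's change, and 1.0 kcal/mol bounds the change in eight pairs out of ten; 115 pairs can be ranked in electronic energy, and in free energy the ranking is unchanged in 103, reversed in none and lost, as too close, in 12; that count includes this pair.

On a further pair from this class, the difference in electronic energy serves as the estimate in free energy, to within 1.0 kcal/mol eight times out of ten; of the 115 ranked pairs the ranking survives in 103; for a single reaction energy the median shift is 19.3 kcal/mol, two times the difference's 0.6 kcal/mol or more; the accuracy of the harmonic treatment is not what these counts test.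

For this pair the rule is off by 0.4 kcal/mol, a miss within the 1.0 kcal/mol that covers eight pairs in ten; the ranking is the same both times: the methyl member lies lower in electronic energy and in free energy.

How often such an estimate holds was counted on some computed cases of the class; for further cases it may hold less often.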